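Start with what is drawn. The first partner, `C[CH:9]1C/[C:2]1=N\O`, is a three-membered carbon ring. C9 carries a methyl group, and C2 is the ring carbon that is doubly bonded to the oxime nitrogen, which in turn bears the hydroxyl group. The second partner, `O=[C:8]=[NH:3]`, is small: C8 sits between an oxygen and N3, and N3 carries one hydrogen. The product `C[CH:9]1C/[C:2](=N\O)[NH:3][C:8]1=O` is a five-membered ring in which N3 and C8 have been set between C2 and C9. To get there C9-C2 breaks, C9-C8 forms and N3-C2 forms. The oxime group stays on C2 and the methyl group stays on C9. At the transition state the reacting atoms C9, C2, N3 and C8 make a ring of four atoms.

What would one expect from these drawings alone? The forecaster reasoned that C2 should be open to attack and that N3 should be the attacking end of the small partner. It therefore expected N3-C2 to change before C9-C8. The forecaster thought that this attack would loosen the small ring and that only then could C9 close onto C8. So it pictured a single transition state on a path that would run in two stages. The forecaster judged N3 to be a weak attacker, and it thought the small ring would have to be distorted before opening paid anything back. From that it guessed its barrier, and it expected a transition state midway through the change.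

Now the path itself, from the reactant end. Two conventions are needed for it: barriers are counted from the complex of the two partners; unless something else is named they are given in electronic energy, in the gas phase, at B3LYP-D3(BJ)/def2-SVP, and by bond order is meant the Wiberg bond order in the IAO basis. Look at the small ring and at the two gaps between the partners: at 1% of the stretch of the path in which the bonds change the electronic energy at B3LYP-D3(BJ)/def2-SVP in the gas phase is 38.9 kcal/mol above the complex of the two partners, with C9-C8 at 2.31 Å (bond order 0.06), N3-C2 at 2.42 Å (0.03), C9-C2 at 1.53 Å (0.91).

How high is the top? The saddle point stands for a 69.8 kcal/mol barrier in electronic energy above the complex of the two partners at B3LYP-D3(BJ)/def2-SVP in the gas phase. A second functional on the same geometries returns a 69.4 kcal/mol barrier in electronic energy above the complex of the two partners at ωB97M-V/def2-TZVP//B3LYP-D3(BJ)/def2-SVP in the gas phase. On the height, then: the blind forecast of 28.0 kcal/mol for the barrier in electronic energy above the complex of the two partners at B3LYP-D3(BJ)/def2-SVP in the gas phase came out 41.8 kcal/mol too low.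

Where on the path does that top lie? The transition state comes at 36% of the stretch of the path in which the bonds change. The blind forecast that the transition state would be central holds: judged by how far the bond changes have come, the transition state is central.

The next thing to watch is how the opening of the small ring is timed against the new carbon-carbon bond. In the calculation, along the path C9-C2 and C9-C8 change together. The bond to nitrogen has its own relation to the ring opening: along the path C9-C2 changes before N3-C2. So the forecaster's guess that the attack of N3 would be what first loosens the small ring does not hold. As for the two new bonds against each other, the blind forecast that N3-C2 would change before C9-C8 along the path stays open: the calculation does not settle it. Regarding the course as a whole, the forecast that the path would run in two stages does not hold: along the path the bonds change in one stage.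

What remains is the product end, with the five-membered ring to go through bond by bond: at 98% of the stretch of the path in which the bonds change the electronic energy at B3LYP-D3(BJ)/def2-SVP in the gas phase is 15.4 kcal/mol below the complex of the two partners, with C9-C8 at 1.56 Å (bond order 0.92), N3-C2 at 1.47 Å (0.96), C9-C2 at 2.24 Å (0.02).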